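Which bonds have to be made and broken here? You read them off the labelled reaction, `O=C[C:8]1=[C:2](c2ccccc2)[C@@H:4]2CC[C@H:3]1[C:7]2=[O:1]>>O=C[C:8]1=[CH:3]CC[CH:4]=[C:2]1c1ccccc1.[C-:7]#[O+:1]`. Two bonds break, C4-C7 and C3-C7, and no bond forms between atoms that were apart. Look at the rest of the change as well. C4-C2 rises to a double bond, and so does C8-C3. C2-C8 drops to a single bond. C7-O1 rises to a triple bond, and C7 leaves with O1 as a separate molecule. What remains is a ring of six atoms: C8, C3, two methylene carbons, C4 and C2. As drawn, from left to right, this step is a cheletropic loss of carbon monoxide from a cyclic ketone to a diene.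

Where do the structures come from? The saddle point and the minima on both sides were optimised at B3LYP-D3(BJ)/def2-SVP, and every other level you meet today is a single point on those structures. So you have three open questions. How high is the barrier at the geometry's own level? What does each other level give? How far does each of them stand from the geometry's own number?

Unless something else is named, an energy here is an electronic energy at B3LYP-D3(BJ)/def2-SVP in the gas phase, and a barrier is counted from the reactant at its lowest located minimum. For the loss of C7 and O1, the calculation finds a barrier in electronic energy above the reactant at its lowest located minimum at B3LYP-D3(BJ)/def2-SVP in the gas phase that comes to 35.4 kcal/mol. Now take the other levels one after another. Begin with the same basis set, where you meet a barrier in electronic energy above the reactant at its lowest located minimum at B3LYP/def2-SVP//B3LYP-D3(BJ)/def2-SVP in the gas phase that comes to 36.4 kcal/mol. A change of basis set brings a barrier in electronic energy above the reactant at its lowest located minimum at B3LYP-D3(BJ)/6-31G(d)//B3LYP-D3(BJ)/def2-SVP in the gas phase that comes to 34.2 kcal/mol. Next in the series stands a barrier in electronic energy above the reactant at its lowest located minimum at PBE0-D3(BJ)/def2-SVP//B3LYP-D3(BJ)/def2-SVP in the gas phase that comes to 42.3 kcal/mol. The series closes with a barrier in electronic energy above the reactant at its lowest located minimum at ωB97M-V/def2-TZVP//B3LYP-D3(BJ)/def2-SVP in the gas phase that comes to 37.9 kcal/mol.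

What about the two ends of the step, `O=CC1=C(c2ccccc2)[C@@H]2CC[C@H]1C2=O` on one side and `O=CC1=CCCC=C1c1ccccc1` with `[C-]#[O+]` on the other? The geometry's own level gives a reaction energy in electronic energy between the separate, relaxed molecules of the two sides at B3LYP-D3(BJ)/def2-SVP in the gas phase that comes to 14.4 kcal/mol. In the order you have just walked through, you meet a reaction energy in electronic energy between the separate, relaxed molecules of the two sides at B3LYP/def2-SVP//B3LYP-D3(BJ)/def2-SVP in the gas phase that comes to 10.3 kcal/mol. Next comes a reaction energy in electronic energy between the separate, relaxed molecules of the two sides at B3LYP-D3(BJ)/6-31G(d)//B3LYP-D3(BJ)/def2-SVP in the gas phase that comes to 14.6 kcal/mol. After that stands a reaction energy in electronic energy between the separate, relaxed molecules of the two sides at PBE0-D3(BJ)/def2-SVP//B3LYP-D3(BJ)/def2-SVP in the gas phase that comes to 24.8 kcal/mol. The series closes with a reaction energy in electronic energy between the separate, relaxed molecules of the two sides at ωB97M-V/def2-TZVP//B3LYP-D3(BJ)/def2-SVP in the gas phase that comes to 10.1 kcal/mol.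

Back to the saddle point, and to the third question. How far does each level stand from the geometry's own barrier? Take the basis set to begin with: going from B3LYP-D3(BJ)/def2-SVP to B3LYP-D3(BJ)/6-31G(d)//B3LYP-D3(BJ)/def2-SVP, in electronic energy in the gas phase, lowers the barrier, counted from the reactant at its lowest located minimum, by 1.2 kcal/mol. Next in the series, going from B3LYP-D3(BJ)/def2-SVP to PBE0-D3(BJ)/def2-SVP//B3LYP-D3(BJ)/def2-SVP, in electronic energy in the gas phase, raises the barrier, counted from the reactant at its lowest located minimum, by 6.8 kcal/mol. And at the close of the series, going from B3LYP-D3(BJ)/def2-SVP to ωB97M-V/def2-TZVP//B3LYP-D3(BJ)/def2-SVP, in electronic energy in the gas phase, raises the barrier, counted from the reactant at its lowest located minimum, by 2.5 kcal/mol.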